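Read the groups off the drawing: in `C=[C:6](C(C)=O)[C:9]([OH:5])=[CH2:7]>>[H]/[O+:5]=[C-:9]\[CH2:7][C:6](=C)C(C)=O` a hydroxyl group, O5, sits on C9, C9 carries a double bond to the methylene end C7, and its neighbour C6 bears an acetyl group and a second methylene end. A carbon-carbon bond forms, a carbon-carbon bond breaks, a carbon-oxygen single bond becomes a double bond and a carbon-carbon double bond becomes a single bond: this pattern the step shares with the other members of its class, steps that start from one molecule, all from a public data set, all recomputed at one level. In the steps of one class the same bonds change and the same ones share an atom; the members have at most 10 non-hydrogen atoms.

What is the reactant, then? It is one open-chain molecule: an enol around C9, joined through a single bond to C6, the carbon that carries the ketone. What do you have at the reacting atoms? C9 has three partners, O5, C7 and C6, and no hydrogen. C7 has two hydrogens and C9 as its one heavy partner. Which bonds change? C6-C7 forms and C9-C6 breaks, so C6 trades C9 for C7 as its partner. C9-O5 rises to a double bond, and C9-C7 drops to a single bond. At the saddle point C6, C7 and C9 are the three atoms of a ring, with O5 outside it. And what is new in the product? C7 is now a methylene link between C9 and C6, C9 bears O5 and C7 alone, with a formal negative charge, and O5 bears a formal positive charge.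

Measured from the minimum at the reactant end of the path, the two barriers share one level, B3LYP-D3(BJ)/def2-SVP, which also gave geometries and harmonic frequencies; the gas counts as ideal, 1 atm, 298.15 K; in this class one molecule passes through the saddle point. A free energy of activation holds more than the electronic barrier: the changes in zero-point energy and thermal enthalpy, and the entropy change times minus the temperature. This step has an electronic barrier of 68.9 kcal/mol; in free energy it stands at 66.7 kcal/mol: a correction of -2.2 kcal/mol. Among 65 steps of this class the correction runs from -2.2 kcal/mol to -0.6 kcal/mol in four cases of five, with -1.3 kcal/mol as its median; the step told here lies at the lower end of that range. An estimate for a further step of the class: its electronic barrier with 1.3 kcal/mol taken off, give or take 0.9 kcal/mol; at least four counted steps in five bear that out. Here: 67.6 kcal/mol with the median correction, 66.7 kcal/mol by the calculation: 0.9 kcal/mol apart, inside the margin.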